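Exam question: how high is the barrier of the step `CN(C)C(=O)[C@@H:1]1[CH2:2][CH2:9][C:3]1=O>>CN(C)C(=O)[CH:1]=[C:3]=O.[CH2:2]=[CH2:9]` at each of three levels of theory, and how far does the number shift from one level to another?

Answer: two bonds have to break, C1-C2 and C9-C3. No new pair of atoms is joined. C1-C3 rises to a double bond, and C2-C9 rises to a double bond. The drawn reactant holds a four-membered ring of carbon atoms with a ketone at C3. C1 bears one hydrogen and the dimethylamide group, and it is a stereocentre. C2 and C9 are the two methylene carbons of the ring. These two carbons leave as `C=C`, while C1, C3 and the oxygen on C3 remain in `CN(C)C(=O)[CH:1]=[C:3]=O`, where C3 has double bonds on both sides and C1 is a stereocentre no longer. The step drawn here, read from left to right, is a [2+2] cycloreversion of a cyclobutanone to a ketene and an alkene.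

The saddle point and the minima on both sides were optimised at B3LYP-D3(BJ)/def2-SVP. Two questions are open. How high does the saddle point stand above the reactant, and what does the whole step cost between separate molecules? Energies are given in electronic energy at B3LYP-D3(BJ)/def2-SVP in the gas phase, unless something else is named, and a barrier is counted from the reactant at its lowest located minimum.

For the climb to the saddle point, the calculation gives a barrier of 50.8 kcal/mol in electronic energy above the reactant at its lowest located minimum at B3LYP-D3(BJ)/def2-SVP in the gas phase. For the whole step there is a reaction energy in electronic energy between the separate, relaxed molecules of the two sides at B3LYP-D3(BJ)/def2-SVP in the gas phase that comes to 29.0 kcal/mol.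

The structures now stay as they are, and each further level is taken on those same geometries. What do the two quantities come to at B3LYP/6-31G(d)? The climb comes out as a barrier of 50.3 kcal/mol in electronic energy above the reactant at its lowest located minimum at B3LYP/6-31G(d)//B3LYP-D3(BJ)/def2-SVP in the gas phase. The whole step shows a reaction energy in electronic energy between the separate, relaxed molecules of the two sides at B3LYP/6-31G(d)//B3LYP-D3(BJ)/def2-SVP in the gas phase that comes to 25.0 kcal/mol. How large is the shift in the barrier? In electronic energy in the gas phase, the change from B3LYP-D3(BJ)/def2-SVP to B3LYP/6-31G(d)//B3LYP-D3(BJ)/def2-SVP moves the barrier, counted from the reactant at its lowest located minimum, by 0.5 kcal/mol, which counts as about the same.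

What do the two quantities come to at M06-2X/def2-TZVP? Here the climb stands at a barrier of 54.2 kcal/mol in electronic energy above the reactant at its lowest located minimum at M06-2X/def2-TZVP//B3LYP-D3(BJ)/def2-SVP in the gas phase. For the whole step there is a reaction energy in electronic energy between the separate, relaxed molecules of the two sides at M06-2X/def2-TZVP//B3LYP-D3(BJ)/def2-SVP in the gas phase that comes to 25.9 kcal/mol. And the shift in the barrier against the level of the geometry? In electronic energy in the gas phase, the change from B3LYP-D3(BJ)/def2-SVP to M06-2X/def2-TZVP//B3LYP-D3(BJ)/def2-SVP raises the barrier, counted from the reactant at its lowest located minimum, by 3.4 kcal/mol.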